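`C=[CH:3][C:6](C)(C[CH:8]=[O:7])[NH2:2]`

The quaternary carbon C6 of the reactant carries a methyl group, the amino group with N2, a vinyl group attached through its inner carbon C3, and a methylene group joined to the aldehyde carbon C8, whose oxygen is O7: `C=[CH:3][C:6](C)(C[CH:8]=[O:7])[NH2:2]>>[H]/[N:2]=[C:6](\C)C[CH:8]([OH:7])[CH:3]=C`. In this step a carbon-carbon bond forms, a hydrogen-oxygen bond forms, a carbon-carbon bond breaks, a hydrogen-nitrogen bond breaks, a carbon-nitrogen single bond becomes a double bond and a carbon-oxygen double bond becomes a single bond; the steps of its class, steps that start from one molecule, taken from a public data set and computed anew, all share this pattern of bonds between the same elements. In the steps of one class the same bonds change and the same ones share an atom; the members have at most 10 non-hydrogen atoms. Of the two hydrogens on N2, H2 is the one that changes partner. N2-H2 breaks and O7-H2 forms, which turns the aldehyde oxygen into a hydroxyl oxygen. The vinyl group changes partner as well: C6-C3 breaks and C8-C3 forms, which carries the vinyl group from C6 to C8 across the methylene group. In the same step C6-N2 rises to a double bond and C8-O7 drops to a single bond. At the saddle point the reacting atoms C3, C6, N2, H2, O7 and C8 form a ring of six atoms. The product is an open chain: C6 is now an imine carbon bearing the methyl group and the methylene group, N2 retains one hydrogen, and C8 bears the hydroxyl group, the vinyl group, the methylene group and its own hydrogen. Gas phase, electronic energies, barriers from the minimum at the reactant end of the path; the geometries come from B3LYP-D3(BJ)/def2-SVP. Between B3LYP-D3(BJ)/def2-SVP and ωB97M-V/def2-TZVP this step's barrier moves by +5.7 kcal/mol: from 54.3 kcal/mol to 60.0 kcal/mol. In its class, 60 steps computed alike, the same change comes to +4.8 kcal/mol in the median and to between +2.3 kcal/mol and +8.0 kcal/mol in eight of ten: this step lies inside that span. For a next step of this class computed alike, add the class's median to its barrier at B3LYP-D3(BJ)/def2-SVP and allow 3.2 kcal/mol either way for the barrier at ωB97M-V/def2-TZVP: of the steps counted, eight of ten or more bear that out. If nothing is added, this step's barrier at B3LYP-D3(BJ)/def2-SVP is 5.7 kcal/mol off the one at ωB97M-V/def2-TZVP; adding the median gives 59.1 kcal/mol and leaves 0.9 kcal/mol: within the allowance. The 60 steps counted include this step.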